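`C[C@@H:8]1[CH2:3][C:1](=O)[N:9]1C`

C3-C1 and C8-N9 are the two bonds that have to break in this reaction: `C[C@@H:8]1[CH2:3][C:1](=O)[N:9]1C>>C[CH:8]=[CH2:3].C[N:9]=[C:1]=O`. As drawn, from left to right, this step is a [2+2] cycloreversion of a beta-lactam to an alkene and an isocyanate. The reactant is a four-membered ring of three carbons and one nitrogen, with a carbonyl group and two methyl groups attached. The carbonyl carbon is C1, joined to C3 and N9 in the ring. C3 is a methylene carbon, joined to C8. C8 bears a hydrogen and a methyl group and is a stereocentre as drawn; N9 bears the other methyl group. On the product side stand propene and methyl isocyanate. Propene holds C3 and C8, and C3-C8 rises to a double bond. Methyl isocyanate holds N9 and C1, and N9-C1 rises to a double bond. Neither product has a bond between atoms unjoined in the lactam. The geometries come from B3LYP-D3(BJ)/def2-SVP and stay the same at both levels; the comparison is of electronic energies in the gas phase; by reaction energy is meant the difference between the separate, relaxed molecules of the two sides. From B3LYP-D3(BJ)/def2-SVP to B3LYP-D3(BJ)/def2-TZVP this step's reaction energy goes from 19.7 kcal/mol to 13.3 kcal/mol: the reaction energy shifts by -6.4 kcal/mol. Among the 46 steps counted for this class, the shift has a median of -6.6 kcal/mol, eight of ten from -7.4 kcal/mol to -6.4 kcal/mol; this step, one of those counted, lies at the upper end of that span. Given a further step of the class, the estimate of the reaction energy at B3LYP-D3(BJ)/def2-TZVP is the value at B3LYP-D3(BJ)/def2-SVP less 6.6 kcal/mol, with a margin of 0.8 kcal/mol, as far as that span reaches from the median; the margin is on the shift between the two levels alone, not on how accurate either level is. This step by the rule: 19.7 kcal/mol less 6.6 kcal/mol comes to 13.1 kcal/mol; at B3LYP-D3(BJ)/def2-TZVP the calculation gives 13.3 kcal/mol, a gap of 0.2 kcal/mol, inside the margin.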